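`C[C:9](C)=[CH2:5].N[O:2][CH3:7]`

What barrier does this step have in each of two kinds of calculation on one set of geometries, where does it stand among the steps of its class, and what carries over to a next step of that class?

As drawn, two methyl groups sit on C9 and two hydrogens on C5, the two ends of the double bond of isobutene, `C[C:9](C)=[CH2:5]`; in methoxyamine, `N[O:2][CH3:7]`, O2 carries an amino group on one side and the methyl carbon C7 on the other. The whole step is drawn as `C[C:9](C)=[CH2:5].N[O:2][CH3:7]>>C[C:9](C)([O:2]N)[CH2:5][CH3:7]`. The steps classed with this one are steps that start from two molecules, taken from a public data set and computed anew; they share one pattern of bonds with it: a carbon-carbon bond forms, a carbon-oxygen bond forms, a carbon-oxygen bond breaks and a carbon-carbon double bond becomes a single bond. Of a structure only the changing bonds, and which of them have an atom in common, decide on membership; 10 non-hydrogen atoms is the largest member's size.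

The reacting atoms C5, C7, C9 and O2 form a ring of four atoms at the saddle point. O2-C7 breaks, and C7 with its three hydrogens ends up on the methylene carbon, where the new bond C7-C5 forms. The oxygen O2 takes the other alkene carbon as its new partner: O2-C9 forms, and C9-C5 drops to a single bond. In the product, `C[C:9](C)([O:2]N)[CH2:5][CH3:7]`, C5 and C7 make up an ethyl group on C9, and O2 joins C9 to the amino group, which leaves C9 with four non-hydrogen neighbours.

Electronic energies in the gas phase, barriers from the separated molecules; both levels on geometries from B3LYP-D3(BJ)/def2-SVP. The barrier of this step: 66.8 kcal/mol at B3LYP-D3(BJ)/def2-SVP; 76.2 kcal/mol at ωB97M-V/def2-TZVP; the move, +9.4 kcal/mol. Among the 179 steps of its class computed alike the median move is +5.3 kcal/mol; between +2.7 kcal/mol and +9.2 kcal/mol lie eight of ten: this step lies over the upper end of that span. What carries over to a next step computed alike is the barrier at B3LYP-D3(BJ)/def2-SVP plus the class's median, with an allowance of 3.9 kcal/mol, as an estimate of the barrier at ωB97M-V/def2-TZVP: in the class itself that held for eight of ten or more of the steps. This step's own barriers, 66.8 kcal/mol at B3LYP-D3(BJ)/def2-SVP and 76.2 kcal/mol at ωB97M-V/def2-TZVP, differ by 9.4 kcal/mol; once the median is added the distance is 4.1 kcal/mol (the sum: 72.1 kcal/mol): outside the allowance. This step is itself among the 179 steps counted.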